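Look at which groups sit on the reacting atoms in this reaction: `C[c:9]1[n:6][n:1](-c2ccc(Cl)cc2)[c:5](=O)[o:2]1>>C[C:9]#[N+:6][N-:1]c1ccc(Cl)cc1.O=[C:5]=[O:2]`. The step drawn here, read from left to right, is a loss of carbon dioxide from a 1,3,4-oxadiazol-2(3H)-one to a nitrile imine. What do you find on each ring atom? C9 carries a methyl group, and N1 carries a phenyl ring with a chlorine para to the attachment. C5 carries an exocyclic oxygen as a carbonyl group. N6 and O2 carry no substituent: each has its two ring neighbours and nothing else. The ring has five atoms, and you can walk round it from C9 through N6, N1, C5 and O2 back to C9.

Which bonds have to go? Two of them: C9-O2 breaks and N1-C5 breaks. Those two breaks split the ring into two fragments. On one side you have C5 and O2 with the carbonyl oxygen; on the other you have C9, N6 and N1 with the methyl and chlorophenyl groups. Does a bond form between atoms that were apart? None does: each change of order sits on a pair already bonded in the ring, and no hydrogen takes part.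

What is new in the products? C5-O2 rises to a double bond, and C5 now bears two double bonds to oxygen in free carbon dioxide, `O=C=O`. In `C[C:9]#[N+:6][N-:1]c1ccc(Cl)cc1`, C9-N6 is drawn as a triple bond; C9 bears that triple bond and the methyl group, N6 has a positive formal charge, and N1 has a negative formal charge beside its chlorophenyl group.

The geometries come from B3LYP-D3(BJ)/def2-SVP; the barriers, electronic energies in the gas phase, count from the reactant at its lowest located minimum. 54.1 kcal/mol at B3LYP-D3(BJ)/def2-SVP, 51.6 kcal/mol at B3LYP-D3(BJ)/def2-TZVP: this step's barrier moves by -2.5 kcal/mol between the two. Of its class 54 steps are computed alike: for them that move has a median of -2.6 kcal/mol, and eight of ten lie between -3.3 kcal/mol and -2.5 kcal/mol: this step lies at the upper edge of that span. What to allow for on a next step of this class computed alike: 0.7 kcal/mol around the barrier at B3LYP-D3(BJ)/def2-SVP with the class's median added, as in eight of ten or more of these steps. This step's own sum, 51.5 kcal/mol, misses its barrier at B3LYP-D3(BJ)/def2-TZVP by 0.1 kcal/mol: within the allowance; with nothing added the two barriers lie 2.5 kcal/mol apart; this step is itself among the 54 steps counted.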